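`C[C:7]1=[CH:4][C:9](=O)[C@@:8]1(C)C(F)F`

Which of the two computed ring openings of this four-membered ketone, the one giving the E-alkene or the one giving the Z-alkene, has the lower barrier, and by how much?

The ring holds four atoms: C7, C4, C9 and C8. C9 is the carbonyl carbon. C4 carries one hydrogen and is joined to C9 by a single bond and to C7 by a double bond. C7 carries a methyl group. C8 is bonded to C7 and C9 and bears one methyl group and one difluoromethyl group. The two starting structures, `C[C:7]1=[CH:4][C:9](=O)[C@@:8]1(C)C(F)F` and `C[C:7]1=[CH:4][C:9](=O)[C@:8]1(C)C(F)F`, differ only in the configuration at C8: they are mirror images, and either enantiomer can take either path.

Both paths change the same bonds. C9-C8 breaks, C9-C4 rises to a double bond, C7-C8 rises to a double bond and C4-C7 drops to a single bond. A ketene unit stands at C9 on the product side, and the new alkene lies between C7 and C8. The fork lies in the geometry of that alkene: `C[C:7]1=[CH:4][C:9](=O)[C@@:8]1(C)C(F)F>>C/[C:7]([CH:4]=[C:9]=O)=[C:8](/C)C(F)F` is the E-alkene path, and `C[C:7]1=[CH:4][C:9](=O)[C@:8]1(C)C(F)F>>C/[C:7]([CH:4]=[C:9]=O)=[C:8](\C)C(F)F` is the Z-alkene path.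

The forecaster reasoned that the two paths would differ only in the sense of rotation at C8. On the E-alkene path the difluoromethyl group should rotate outward and the methyl group should rotate inward; on the Z-alkene path the methyl group should rotate outward and the difluoromethyl group should rotate inward. The forecaster reasoned that size alone would send the difluoromethyl group outward. The forecaster argued that the breaking C9-C8 bond and the oxygen lone pair would act as donor orbitals. It reasoned that the two carbon-fluorine antibonding orbitals would make the difluoromethyl group an acceptor suited to the inward position. It thought that the methyl group would prefer the outward position as a weak donor. It pictured the hydrogen of the difluoromethyl group turned toward C9 with the fluorines splayed away. The forecaster judged that the electronic preference would outweigh the penalty for an inward difluoromethyl group. The forecaster expected that the Z-alkene path would have the lower barrier, and it guessed a figure for the gap.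

What follows is electronic energy at ωB97M-V/def2-TZVP on geometries from B3LYP-D3(BJ)/def2-SVP in the gas phase wherever nothing else is named, with each barrier counted from the reactant at its lowest located minimum. The blind forecast that the Z-alkene path would have the lower barrier holds: the barrier in electronic energy above the reactant at its lowest located minimum at ωB97M-V/def2-TZVP//B3LYP-D3(BJ)/def2-SVP in the gas phase on the Z-alkene path, 28.8 kcal/mol, is lower than that on the E-alkene path, 32.6 kcal/mol. On the distance between the two paths, the blind forecast of 1.5 kcal/mol for the gap by which the Z-alkene path would lie below the other, both barriers taken in electronic energy above the reactant at its lowest located minimum at ωB97M-V/def2-TZVP//B3LYP-D3(BJ)/def2-SVP in the gas phase, came out 2.3 kcal/mol too small. The Z-alkene path is favoured over the E-alkene path, of the paths computed, and the barrier in electronic energy above the reactant at its lowest located minimum at ωB97M-V/def2-TZVP//B3LYP-D3(BJ)/def2-SVP in the gas phase of the E-alkene path lies 3.8 kcal/mol above that of the Z-alkene path.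

The next question is what the two saddle points look like. By bond order is meant the Wiberg bond order in the IAO basis, by charge the IAO charge, at B3LYP-D3(BJ)/def2-SVP. The transition state is late in both paths. The two paths are about the same in the share of its change in bond order that C9-C8 has made and the charge on C9, all at the transition state. A difference appears at C8, the carbon bearing the methyl and difluoromethyl groups: the charge on C8 at the E-alkene transition state, -0.13 e, is more negative than that at the Z-alkene transition state, -0.10 e.

The products come next. The reaction energy in electronic energy between the separate, relaxed molecules of the two sides at ωB97M-V/def2-TZVP//B3LYP-D3(BJ)/def2-SVP in the gas phase on the Z-alkene path, 4.2 kcal/mol, and that on the E-alkene path, 4.3 kcal/mol, are about the same.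

How far do the barriers hang on the method? The barrier in electronic energy above the reactant at its lowest located minimum at B3LYP-D3(BJ)/def2-SVP in the gas phase on the E-alkene path, 29.4 kcal/mol, is higher than that on the Z-alkene path, 26.5 kcal/mol.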